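What could the forecaster see, and what could it not? It had the structures and the bonds that change, and it had no number from any calculation. The reaction as drawn is `C1[C@H](O)C[C@@H]1[N:3](CCC[CH2:4][Br:1])C1CCN(c2cccc(-c3ccc4c(c3)OCCO4)c2C#N)CC1>>c1cc(-c2cc3OCCOc3cc2)c(C#N)c(c1)N1CCC([N+:3]2(CCC[CH2:4]2)[C@H]2C[C@@H](O)C2)CC1.[Br-:1]`. The drawing shows a displacement of bromide by an amine of the same chain, which closes a ring.

Read off the drawing, N3 carries three groups: a carbon of a piperidine ring, a cyclobutane ring bearing a hydroxyl group, and a chain of four carbons that reaches C4 and Br1. The piperidine nitrogen is joined to an aryl ring that bears a cyano group. The product has a new five-membered ring around a positively charged nitrogen, and bromide stands apart as an anion. The bond N3-C4 forms and C4-Br1 breaks. Three things have to be known: the height of the barrier and the length of each of those two bonds at the saddle point.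

From these structures the forecaster reasoned that the four-carbon tether should let the lone pair of N3 reach the back of C4 in a nearly collinear approach. The forecaster argued that a neutral amine and a neutral alkyl bromide must become an ion pair in the gas phase with only their mutual attraction to help. The forecaster judged that tethering would put the barrier below that of a comparable intermolecular case. It expected a late transition state with much charge transferred. The carbon-bromine bond should be strongly stretched in that structure. Lateness should also bring N3 close to C4, and the forecaster thought the ring being closed would keep the two from coming closer.

Before any number is trusted, its origin has to be stated. Behind both geometries and energies stands OrbMol v2 (a neural network potential). The zero is the minimum at the start of the path, with gas-phase free energy (298 K, 1 atm, low modes after Grimme).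

So how high is the step? The calculation shows a 27.5 kcal/mol barrier. The blind guess of 24.0 kcal/mol for the barrier ended up 3.5 kcal/mol too low. The same step carries a reaction energy that comes to 3.8 kcal/mol from the first minimum to the last, with the products still together as an ion pair. A single initial conformer lies behind the barrier.

How far have the two bonds changed at the transition state? The bond orders are of Wiberg's kind, by GFN2-xTB. The computed structure shows N3-C4 with a bond order of 0.34 in the transition structure and C4-Br1 with a bond order of 0.53.

The lengths have to be asked for directly. Take C4-Br1: the optimised reactant has C4-Br1 measuring 1.95 Å at the start of the path. Against that stands a C4-Br1 distance of 2.53 Å in the transition structure. The guess of 2.55 Å for C4-Br1 was 0.02 Å too long.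

And N3-C4? The optimised product has N3-C4 at 1.53 Å at the end of the path. Set beside it stands an N3-C4 distance of 2.03 Å at the saddle. The forecast of 2.05 Å for N3-C4 ended up 0.02 Å too long. The potential stands in for ωB97M-V in def2-TZVPD. The uphill reaction energy belongs to the gas phase. A polar solvent stabilises the ammonium and bromide ions, and there such a ring closure runs downhill.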